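The forecaster's first thought on seeing the structures was that nothing would help this step along, with no acid, base or metal present. The step as drawn is `[CH3:5][OH:1].N#Cc1cccc([CH:4]=[O:8])c1>>[CH2:5]=[O:1].N#Cc1cccc([CH2:4][OH:8])c1`. The step drawn here, read from left to right, is an uncatalysed transfer of two hydrogens from an alcohol to a carbonyl group. Partner A is `[CH3:5][OH:1]`, which bears O1, H5, C5 and H1, and partner B is `N#Cc1cccc([CH:4]=[O:8])c1`, which bears C4 and O8.

What can be read off the drawing alone? H5 leaves C5 and goes to C4, and H1 leaves O1 and goes to O8. H5-C4 and H1-O8 form, while H5-C5 and O1-H1 break. C5-O1 rises to a double bond and C4-O8 drops to a single bond. The cyano group stays where it is on the ring.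

What could be said of the cost from this drawing alone? The forecaster reasoned that a hydride leaving C5 would have only a hydroxyl to support the positive character developing there. It expected the proton to move at the same time to neutralise the alkoxide building up on O8. The forecaster thought that the cyano group would make C4 a better hydride acceptor and lower the climb somewhat. It argued that trading a conjugated aryl aldehyde for formaldehyde should cost energy, and that the step should be slightly uphill. The forecaster judged that moving both hydrogens in one concerted event should be costly. It guessed a figure for the climb above the complex of the two partners.

The geometry came next in its reasoning. The forecaster pictured the hydride in flight nearly midway between the two carbons. It reasoned that a slightly uphill step should lean slightly toward the product. It guessed a length for H5-C4 and a length for H5-C5, with H5-C5 expected to be the longer of the two. The forecaster concluded that the transition state would still be central.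

Now each of those claims needs its number, and the energy scale has to be fixed before any height can be trusted. The setting, unless another is named: electronic energy, ωB97M-V/def2-TZVP//B3LYP-D3(BJ)/def2-SVP, the gas phase, with a barrier measured from the complex of the two partners.

How far apart do the two ends of the path lie? The calculation reports a reaction energy of 5.7 kcal/mol in electronic energy between the minima at the two ends of the path at ωB97M-V/def2-TZVP//B3LYP-D3(BJ)/def2-SVP in the gas phase.

What does each partner pay to reach the shape it has at the saddle point? The electronic distortion energy of partner A at B3LYP-D3(BJ)/def2-SVP in the gas phase, 53.6 kcal/mol, is larger than that of partner B, 14.7 kcal/mol. What comes back once the two meet? The answer is an electronic interaction energy of -45.1 kcal/mol between the two distorted partners at the transition state at B3LYP-D3(BJ)/def2-SVP in the gas phase. The 53.6 kcal/mol of electronic energy to distort partner A, the 14.7 kcal/mol of electronic energy to distort partner B and the electronic interaction energy of -45.1 kcal/mol between them add up to the barrier of 23.2 kcal/mol in electronic energy above the separated molecules at B3LYP-D3(BJ)/def2-SVP in the gas phase.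

That leaves the height the forecaster wanted. The number that answers it is a barrier of 38.5 kcal/mol in electronic energy above the complex of the two partners at ωB97M-V/def2-TZVP//B3LYP-D3(BJ)/def2-SVP in the gas phase. The blind forecast of 42.0 kcal/mol for the barrier in electronic energy above the complex of the two partners at ωB97M-V/def2-TZVP//B3LYP-D3(BJ)/def2-SVP in the gas phase came out 3.5 kcal/mol too high.

Is there a genuine saddle point to describe at all? The optimised structure has a single imaginary frequency of 1471i cm-1.

Where, then, does H5 stand? The path opens with H5-C5 measuring 1.11 Å at the reactant end of the path. Then comes H5-C5 measuring 1.35 Å at the transition state. The forecast of 1.42 Å for H5-C5 came out 0.07 Å too long, which counts as a hit.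

Over on C4 the path ends with H5-C4 measuring 1.11 Å at the product end of the path. The calculation has H5-C4 measuring 1.36 Å at the transition state. The forecast of 1.38 Å for H5-C4 came out 0.02 Å too long, which counts as a hit.

And the other hydrogen? Its journey starts from O1-H1 measuring 0.97 Å at the reactant end of the path. The saddle region holds O1-H1 measuring 1.23 Å at the transition state, and the path closes with H1-O8 measuring 0.97 Å at the product end of the path.

Lengths alone cannot say how much of each bond remains, so a further definition is needed. Bond orders are Wiberg bond orders in the IAO basis and charges are IAO charges, at B3LYP-D3(BJ)/def2-SVP.

Does charge pass between the molecules? Partner A has given up 0.21 e of charge at the transition state, and partner B has taken up 0.21 e of charge at the transition state. Which orbital pairing lies closer? The gap from the HOMO of partner B to the LUMO of partner A at B3LYP-D3(BJ)/def2-SVP, 9.0 eV, is larger than the gap from the HOMO of partner A to the LUMO of partner B at B3LYP-D3(BJ)/def2-SVP, 4.7 eV.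

What do the bonds themselves show? The bond order of H5-C4 at the transition state, 0.46, and that of H1-O8, 0.48, are about the same, and the bond order of H5-C5 at the transition state, 0.47, is larger than that of O1-H1, 0.39. The two carbon-oxygen bonds stand at C5-O1 with a bond order of 1.36 at the transition state and C4-O8 with a bond order of 1.29.

The last question is where on the path the saddle point lies. Along the path the bonds change in one stage. The four forming and breaking bonds have made 53% of their change in bond order on average at the transition state. The blind forecast that the transition state would be central holds: the transition state is central.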